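`[F:2][C:9][F:7].CCC(C)(C)[C:6]#[CH:8]>>CCC(C)(C)[C:6]1=[CH:8][C:9]1([F:2])[F:7]`

`[F:2][C:9][F:7].CC(C)(c1ccccc1)[C:6]#[CH:8]>>CC(C)(c1ccccc1)[C:6]1=[CH:8][C:9]1([F:2])[F:7]`

Read from left to right, both reactions drawn here are of one class: each is an addition of a singlet carbene to an alkyne (a cyclopropene forms).

Both the ethyl member and the phenyl member use the same carbene, difluorocarbene, whose carbon C9 carries the two fluorines F2 and F7. Both use a terminal alkyne as the partner: C8 is the end carbon with its hydrogen, and C6 is the inner carbon of the triple bond. On its other side, C6 is attached to a fully substituted carbon that carries two methyl groups. At the bench I look at the new connections: C9 forms one new bond to C8 and one new bond to C6, and no bond breaks as drawn. C8-C6 is drawn triple in the alkyne and double in the product. The one group that changes is the third substituent on the fully substituted carbon: an ethyl group in the ethyl member, a phenyl group in the phenyl member. This group stands further off: it is attached to the carbon next to C6, and that carbon gains no bond and loses none. Each product is a cyclopropene, a three-membered ring of C6, C8 and C9, with both fluorines on C9, the hydrogen on C8 and the whole side chain on C6.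

The barriers are given at B3LYP-D3(BJ)/def2-SVP, in the gas phase, all of them; both kinds of energy are computed on one set of geometries, optimised at B3LYP-D3(BJ)/def2-SVP, with the harmonic frequencies from there; no lower barrier is named where the two lie within 1.0 kcal/mol; for either member a barrier is the height above the separated molecules; the free energies are for 298.15 K, each molecule taken as an ideal gas at 1 atm; two freely moving molecules have become one body at the saddle point, which trades translation and rotation for vibration, and the free energy counts this trade where the electronic energy does not. The barriers in electronic energy are 4.2 kcal/mol for the ethyl member and 5.7 kcal/mol for the phenyl member: the two lie 1.5 kcal/mol apart, and the ethyl member has the lower barrier. In free energy one finds a barrier of 15.9 kcal/mol for the ethyl member and of 17.4 kcal/mol for the phenyl member: the two lie 1.5 kcal/mol apart, and the ethyl member has the lower barrier. With the change of the kind of energy the ethyl member's barrier moves by +11.7 kcal/mol and the phenyl member's by +11.7 kcal/mol; the gap, the phenyl member's barrier less the ethyl member's, stays at +1.5 kcal/mol: unchanged to the tenth. Among 79 counted pairs that 36 reactions of the class form, a gap moves by 0.2 kcal/mol in the median where a barrier moves by 11.8 kcal/mol (sizes alone), and by 0.5 kcal/mol or less in eight pairs of ten; of the 33 pairs whose gap is called in electronic energy, the order in free energy is the same in 30, the reverse in none and too close to call in 3; this pair is one of those counted. When a further pair of the class is taken up, take the gap in electronic energy as the estimate of the gap in free energy, usually to within 0.5 kcal/mol; a barrier by itself moves by 11.8 kcal/mol in the median, at least twice as far as a gap (0.2 kcal/mol); how true the harmonic treatment is lies outside these numbers. Here the gap moves by 0.0 kcal/mol, which is within the allowance of 0.5 kcal/mol; and the order stands: the lower barrier is the ethyl member's in electronic energy and in free energy.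

How often such an estimate holds was counted on some computed cases of the class; for further cases it may hold less often.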